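Which number is the barrier of this step, when I keep meeting several for the same saddle point?

Start with the bonds that have to change, in the reaction as drawn: `O=C(C(F)(F)F)[C:4]#[N+:3][S-:5].C[CH:1]=[O:7]>>C[C@H:1]1[S:5][N:3]=[C:4](C(=O)C(F)(F)F)[O:7]1`. Two new bonds form, C4-O7 and S5-C1. No pair of atoms comes apart: O7-C1 drops to a single bond, and C4-N3 is drawn triple on the left and double on the right. Left of the arrow, N3 carries a formal positive charge and S5 a formal negative one; the product carries no formal charges. The product is a five-membered ring. The step drawn here, read from left to right, is a 1,3-dipolar cycloaddition of a nitrile sulfide to a carbonyl group.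

Now to your question, which is really three questions. How high is the saddle point, and counted from where? How far does that figure move when the method changes and the geometries stay put? And what happens to it once a solvent is added?

Throughout this answer, energies are given in electronic energy at ωB97M-V/def2-TZVP//B3LYP-D3(BJ)/def2-SVP in the gas phase, unless something else is named, and a barrier is counted from the separated molecules. The calculation gives a barrier of 5.4 kcal/mol in electronic energy above the separated molecules at ωB97M-V/def2-TZVP//B3LYP-D3(BJ)/def2-SVP in the gas phase.

The two partners can also meet first and form a complex, and that minimum is a second place to start counting. The same saddle point then carries a barrier of 12.7 kcal/mol in electronic energy above the complex of the two partners at ωB97M-V/def2-TZVP//B3LYP-D3(BJ)/def2-SVP in the gas phase. Both figures are correct, as long as you say which zero you mean.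

Next, keep every structure and swap the method. With the saddle point and the minima on both sides kept as optimised at B3LYP-D3(BJ)/def2-SVP, the barrier in electronic energy above the separated molecules in the gas phase comes to 2.9 kcal/mol at B3LYP-D3(BJ)/def2-SVP, 4.4 kcal/mol at M06-2X/6-31G(d), 2.0 kcal/mol at PBE0-D3(BJ)/def2-SVP, 5.6 kcal/mol at ωB97X-D/def2-SVP and 5.4 kcal/mol at ωB97M-V/def2-TZVP.

Now read these against the level of the geometries, one at a time. Start with the first comparison: in electronic energy in the gas phase, the change from B3LYP-D3(BJ)/def2-SVP to M06-2X/6-31G(d)//B3LYP-D3(BJ)/def2-SVP raises the barrier, counted from the separated molecules, by 1.5 kcal/mol. Next, in electronic energy in the gas phase, the change from B3LYP-D3(BJ)/def2-SVP to PBE0-D3(BJ)/def2-SVP//B3LYP-D3(BJ)/def2-SVP moves the barrier, counted from the separated molecules, by 0.9 kcal/mol, which counts as about the same. The third comparison is this: in electronic energy in the gas phase, the change from B3LYP-D3(BJ)/def2-SVP to ωB97X-D/def2-SVP//B3LYP-D3(BJ)/def2-SVP raises the barrier, counted from the separated molecules, by 2.7 kcal/mol.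

Solvent comes last, with two solvents and two continuum models for each. Going from the gas phase to a conductor-like polarizable continuum model of acetonitrile at B3LYP-D3(BJ)/def2-SVP, in electronic energy, raises the barrier, counted from the separated molecules, by 2.1 kcal/mol, while going from the gas phase to the SMD (solvation model based on density) continuum model of acetonitrile at B3LYP-D3(BJ)/def2-SVP, in electronic energy, raises the barrier, counted from the separated molecules, by 2.0 kcal/mol. For the other solvent, going from the gas phase to a conductor-like polarizable continuum model of toluene at B3LYP-D3(BJ)/def2-SVP, in electronic energy, raises the barrier, counted from the separated molecules, by 1.1 kcal/mol, while going from the gas phase to the SMD (solvation model based on density) continuum model of toluene at B3LYP-D3(BJ)/def2-SVP, in electronic energy, raises the barrier, counted from the separated molecules, by 1.8 kcal/mol.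

Where does the step lead? The path has a reaction energy in electronic energy between the minima at the two ends of the path at B3LYP-D3(BJ)/def2-SVP in the gas phase that comes to -23.9 kcal/mol. The calculation finds a reaction energy in electronic energy between the minima at the two ends of the path at ωB97M-V/def2-TZVP//B3LYP-D3(BJ)/def2-SVP in the gas phase that comes to -35.7 kcal/mol.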